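`C[C:5](=[O:9])[C:4](C)(O)[O:8]N`

Which of C5-O8, C4-O9 and C4-O8 have to be made, and which broken, in `C[C:5](=[O:9])[C:4](C)(O)[O:8]N>>C[C:5]1([O:8]N)[O:9][C:4]1(C)O`? The steps classed with this one are steps that start from one molecule, taken from two public data sets and computed anew; they share one pattern of bonds with it: two carbon-oxygen bonds form, a carbon-oxygen bond breaks and a carbon-oxygen double bond becomes a single bond. The class takes in which changing bonds share an atom and leaves out all else in a structure; in size the members go up to 10 non-hydrogen atoms.

What is the reactant? It is a ketone with a neighbouring carbon that holds two oxygens. C5 is the ketone carbon: it carries a methyl group, the double bond to O9 and a single bond to C4. C4 carries a methyl group, a hydroxyl group and O8, and O8 in turn carries an amino group.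

Which bonds change on the oxygen that bears nitrogen? C4-O8 breaks and C5-O8 forms, which moves O8 with its amino group from C4 to C5.

And on the ketone oxygen? C5-O9 drops to a single bond and C4-O9 forms.

What do the reacting atoms make at the saddle point? There C4, O8, C5 and O9 form a ring of four atoms.

What is new in the product? It is an epoxide: O9 bridges C4 and C5 in a ring of three atoms. C5 now bears O8 and its amino group beside its methyl group, and C4 bears a hydroxyl group and a methyl group.

On geometries from B3LYP-D3(BJ)/def2-SVP throughout: electronic energies in the gas phase, with barriers from the minimum at the reactant end of the path. This step's barrier reads 56.9 kcal/mol at B3LYP/def2-SVP and 57.1 kcal/mol at B3LYP-D3(BJ)/def2-SVP, a move by +0.2 kcal/mol. Its class, 72 steps computed alike, has a median of -0.2 kcal/mol for that change, with eight of ten from -0.8 kcal/mol to +0.4 kcal/mol: this step lies inside that span. In the median the class hardly moves, by -0.2 kcal/mol: what matters is the allowance; for a next step computed alike expect the barrier at B3LYP-D3(BJ)/def2-SVP within 0.6 kcal/mol of its barrier at B3LYP/def2-SVP plus the class's median: eight of ten or more of the counted steps lay inside. Left as it stands, this step's 56.9 kcal/mol at B3LYP/def2-SVP lies 0.2 kcal/mol from its barrier at B3LYP-D3(BJ)/def2-SVP; the class's median added gives a sum of 56.7 kcal/mol, 0.4 kcal/mol away: within the allowance; for this one step adding the median widens the miss. This step belongs to the 72 steps counted.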